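`O[CH:4]=[O:10]` and `N=[C:14]=[CH:12][CH2:9]N` are the starting molecules of the first reaction. `C/[N:3]=[CH:8]/C` and `C[C:13](=O)[O:7]O` are the starting molecules of the second reaction.

Begin with the pair of the first reaction. One partner is formic acid, a single carbon with three things on it. C4 bears one hydrogen and one hydroxyl group, and it is doubly bonded to the oxygen O10. The other partner is an open chain of three carbons with a nitrogen at each end. C14 carries two double bonds, one to a nitrogen that bears a single hydrogen and one to C12. C12 bears one hydrogen and a single bond to C9. C9 is a methylene carbon with an amino group; one of its two hydrogens is named H9.

Now the pair of the second reaction. One partner is an imine. N3 is doubly bonded to C8 and bears a methyl group; C8 bears another methyl group and one hydrogen. The other partner is peracetic acid. C13 is a carbonyl carbon with a methyl group on it, and it is singly bonded to O7. O7 is bonded to another oxygen, and that oxygen carries the one hydrogen of the acid group. Read along the chain, the molecule is an acetyl group on an oxygen-oxygen unit, which ends in a hydroxyl group.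

What the arrow does in the first reaction is read from its product, `[H]/N=[C:14]([CH:4](O)[OH:10])\[CH:12]=[CH:9]/N`. Its carbon chain now counts four atoms. C4-C14 forms. That bond joins the acid carbon to the carbon that carried two double bonds. C9-H9 breaks, and O10-H9 forms: the hydrogen H9 has moved from carbon to oxygen. C4-O10 drops to a single bond, and C4 now bears two hydroxyl groups, one hydrogen and C14. The hydrogen on C4 stays in place, and so does the hydroxyl group that formic acid brought. C14-C12 drops to a single bond. C12-C9 rises to a double bond. C14 keeps its double bond to the nitrogen, which still bears its hydrogen. The amino group stays on C9, and that carbon now holds one hydrogen. New in the product are a carbon with two hydroxyl groups and an amino group on a carbon-carbon double bond. At the transition state the reacting atoms form a ring of six atoms, running C4, O10, H9, C9, C12, C14 and back to C4.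

The second reaction ends in `C[N:3]([C:13](C)=O)[CH:8](C)[O:7]O`. N3-C13 forms, and the acetyl group now stands on N3. The methyl group on C13 stays with that acetyl group. C13-O7 breaks. C8-O7 forms, and the oxygen-oxygen unit with its hydrogen now stands whole on C8. C8-N3 drops to a single bond. N3 now has three single bonds, to its methyl group, to C13 and to C8. C8 keeps its methyl group and its hydrogen. The product holds an amide group around N3 and a hydroperoxide group on C8. At the transition state the reacting atoms form a ring of four atoms, running N3, C13, O7, C8 and back to N3. All four are heavy atoms.

The two reactions are alike in their bookkeeping. Each sends two molecules in and brings one out. In each, two bonds form and one bond breaks. Each pair brings an acid with a carbonyl group and a partner with a carbon-nitrogen double bond. In each, a double bond from carbon to another element ends as a single bond: to oxygen in the first reaction, to nitrogen in the second. Every species drawn is neutral, and none holds a ring.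

They part in much else. The first reaction carries a hydrogen from one heavy atom to another; the second reaction carries an acetyl group from oxygen to nitrogen, and every hydrogen in it stays where it was. The new bond between heavy atoms in the first reaction joins carbon to carbon, while the two new bonds of the second reaction join nitrogen to carbon and carbon to oxygen. A double bond shifts along the chain in the first reaction; no double bond shifts in the second. The first pair counts eight heavy atoms and no methyl group; the second pair counts nine heavy atoms and three methyl groups. Bonds to hydrogen can be counted off the drawings: two in formic acid and six in the chain partner, seven in the imine and four in peracetic acid.

Laid beside each other, one or more of the bonds that form or break in the first reaction end at a hydrogen atom, in the second reaction none does; both start from two molecules and end as one; the two are paired because their electronic barriers lie within 5.0 kcal/mol, their heavy atoms within three, they share no molecule and are not of one class.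

The level is ωB97M-V/def2-TZVP on geometries from B3LYP-D3(BJ)/def2-SVP in the gas phase throughout; each barrier is counted from the separated molecules. Zero-point and thermal terms come from a frequency calculation at B3LYP-D3(BJ)/def2-SVP, at 298.15 K.

The first reaction's barrier in kcal/mol: electronic energy 44.7; with zero-point energy 43.6; enthalpy 42.7; free energy (harmonic, 1 atm) 56.2; free energy (low modes after Grimme, 1 M) 54.4.

For the second reaction, in kcal/mol: 43.5 in electronic energy, 44.8 with zero-point energy, 44.3 as an enthalpy, 57.5 as a free energy (harmonic, 1 atm), 55.7 as a free energy (low modes after Grimme, 1 M).

Each left-hand side holds two separate molecules, and each right-hand side holds one. At 298.15 K a move of the standard state from 1 atm to 1 M takes 1.9 kcal/mol (RT ln 24.46) off both free-energy barriers: two molecules become one saddle point in each reaction. What is left of the last step once the standard state is set aside, +0.1 in the first reaction and +0.1 kcal/mol in the second, is the low modes' treatment after Grimme.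

The first reaction's barrier is the higher by 1.2 kcal/mol in electronic energy and the lower by 1.3 kcal/mol in free energy (low modes after Grimme, 1 M): the two have changed places. Step by step, the first reaction's barrier less the second's changes by -2.4 with zero-point energy, by -0.4 on the way to enthalpy, by +0.3 on the way to free energy and by 0.0 kcal/mol in the last step: together -2.5 kcal/mol, from +1.2 kcal/mol in electronic energy to -1.3 kcal/mol in free energy (low modes after Grimme, 1 M); a plus raises the first reaction's barrier against the second's. The largest of the four parts is that of zero-point energy; in 57 of every 100 pairs of this kind (a hydrogen at the changing bonds in one reaction alone; both from two molecules to one) drawn as this one is, computed alike, in which one step leads at all, the same step leads. Zero-point energy shifts the first reaction's barrier by -1.1 and the second reaction's by +1.3 kcal/mol; 2.4 kcal/mol lies between the two steps, and the lower one is the first reaction's.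

C9-H9 is a carbon-hydrogen bond of the methylene group that carries the amino group in the chain partner, and it breaks. In the calculation, above 2,500 cm-1 the first reaction has eight modes in the two separate molecules and seven at the saddle point, the second eleven and eleven; in both the first count equals the number of bonds to hydrogen atoms; the first reaction has one such mode fewer at its saddle point and one bond to hydrogen that breaks, C9-H9; the second reaction has none fewer and none that breaks.

Across every atom of the two drawings, the modes above 2,500 cm-1 move the first reaction's barrier by -3.9 and the second's by +1.2 kcal/mol: the first reaction's part is the lower by 5.1 kcal/mol; all other modes together move the first's by +2.8 and the second's by +0.1 kcal/mol.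

For the pair drawn at the start, as in 67 of 100 pairs of this kind, the reaction with a hydrogen among the atoms whose bonds form or break has the lower zero-point step; this share is counted over all pairs of the kind, and asks only which zero-point step is the lower. The modes above 2,500 cm-1 are the stretches of the bonds to hydrogen; in the first reaction the hydrogen whose bond breaks has no such stretch at the saddle point, and that stretch's zero-point energy comes off the barrier; all other modes together take back 2.7 kcal/mol of the 5.1 kcal/mol that the modes above 2,500 cm-1 put between the two zero-point steps.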